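Let us begin where the forecaster began, at this line on our board: `COc1ccc2c(=O)c(-c3ccc(OC[C@H](O)C[N:6](CCC[CH2:5][Br:4])C4CC4)cc3)coc2c1>>COc1ccc2c(=O)c(-c3ccc(OC[C@H](O)C[N+:6]4(C5CC5)CCC[CH2:5]4)cc3)coc2c1.[Br-:4]`. The forecaster thought of charge at once: a neutral reactant should give a cation and a bromide anion, and charge should separate.

In kind, the step is a ring closure in which an amine displaces bromide from its own chain.

We read the drawing with care. On the left N6 carries a cyclopropyl group, an arm with a hydroxyl group and a four-carbon chain that ends in C5 and Br4. On the right we see a five-membered ring with a formal positive charge on its nitrogen, beside a bromide anion. N6-C5 forms and C5-Br4 breaks.

Back to the forecaster, then. The forecaster reasoned that the separating charge should push the barrier up. It argued that the closure itself should help, because few rotors of the chain would freeze and a five-membered closure should be favourable. The forecaster judged that bromide should be a good leaving group. The cyclopropyl group on N6 should make the lone pair slightly less available, and that should raise the barrier a little. The forecaster assumed that the ion pair would stay close, which would limit the cost of separation. The forecaster expected C5-Br4 to be strongly stretched at the transition state. It reasoned that N6-C5 should be fairly advanced, since bond formation would have to offset the charge separation. The forecaster concluded with one figure for the barrier and one for each of these two bonds.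

Now we turn to the calculation.

Geometries and energies were computed with OrbMol v2, a neural network potential.

The measure is free energy (298 K, 1 atm, low modes after Grimme) in the gas phase, the zero the minimum at the reactant end of the path, unless said otherwise.

How high is this step? The calculation arrives at a barrier of 26.8 kcal/mol. The blind forecast of 23.0 kcal/mol for the barrier was 3.8 kcal/mol too low. Next to it on the board goes a -2.0 kcal/mol reaction energy, between the minima at the two ends of the path, where the products lie together as an ion pair. Only one starting conformer was followed.

Now the two changing bonds, and a word on how we gauge them. Bond orders are Wiberg's, from GFN2-xTB. We take the new bond from the product side, where we find N6-C5 at 1.52 Å at the product end of the path. At the saddle point we write an N6-C5 bond order of 0.32 at the transition state and N6-C5 at 2.06 Å at the transition state. For the forming bond, the forecast of 2.05 Å for N6-C5 was 0.01 Å too short.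

We move to the breaking bond. The reactant has C5-Br4 at 1.96 Å at the reactant end of the path. The transition state carries a C5-Br4 bond order of 0.54 at the transition state and C5-Br4 at 2.52 Å at the transition state. As for the bond to bromine, the forecast of 2.60 Å for C5-Br4 was 0.08 Å too long. The potential's training target was ωB97M-V/def2-TZVPD, which it reproduces approximately.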